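In `Br[c:8]1o[cH:3][cH:7][cH:5]1.COC(OC)[CH:1]=[O:4]>>COC(OC)[C@@H:1]1[C@:8]2(Br)O[C@@H:3]([CH:7]=[CH:5]2)[O:4]1`, the furan carbon C8 carries the bromine and the aldehyde carbon C1 carries the dimethoxymethyl group. C3 is the other ring carbon beside the furan oxygen, and it carries only hydrogen. O4 is the aldehyde oxygen. Two bonds form, C8-C1 and C3-O4. In the drawing, C1-O4 drops to a single bond, C8-C5 and C7-C3 each drop to a single bond, and C5-C7 rises to a double bond.

As drawn, from left to right, this step is a hetero-Diels-Alder reaction of a diene with a heterodienophile.

At the transition state the reacting atoms form a ring of six atoms, and the shape is exo.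

The forecaster reasoned that both partners would be reluctant. It reasoned that the furan would have to give up its ring stabilisation as C8 and C3 rehybridize, and that the carbonyl double bond would be hard to give up. The forecaster thought that bromine would make C8 less nucleophilic. The forecaster judged that the barrier would get no help from an acid or a metal polarizing the carbonyl. For the overall balance, the forecaster reasoned that the lost furan stabilisation would nearly cancel the gain from the two new bonds.

The setting, unless another is named: electronic energy, ωB97M-V/def2-TZVP//B3LYP-D3(BJ)/def2-SVP, the gas phase, with a barrier measured from the separated molecules.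

The calculation finds a 21.9 kcal/mol barrier in electronic energy above the separated molecules at ωB97M-V/def2-TZVP//B3LYP-D3(BJ)/def2-SVP in the gas phase. On the height of the climb, the blind forecast of 30.0 kcal/mol for the barrier in electronic energy above the separated molecules at ωB97M-V/def2-TZVP//B3LYP-D3(BJ)/def2-SVP in the gas phase lies 8.1 kcal/mol over the calculated value.

Zero-point energy is the energy of vibration that a molecule keeps even in its lowest state. With that term in place comes a 23.5 kcal/mol barrier in electronic energy with zero-point energy above the separated molecules at ωB97M-V/def2-TZVP//B3LYP-D3(BJ)/def2-SVP in the gas phase. Next in line is enthalpy, with a 22.7 kcal/mol barrier in enthalpy above the separated molecules at ωB97M-V/def2-TZVP//B3LYP-D3(BJ)/def2-SVP in the gas phase. For free energy, the harmonic treatment gives a 37.6 kcal/mol barrier in free energy (harmonic, 1 atm) above the separated molecules at ωB97M-V/def2-TZVP//B3LYP-D3(BJ)/def2-SVP in the gas phase. Treating the low modes after Grimme gives a 38.1 kcal/mol barrier in free energy (low modes after Grimme, 1 atm) above the separated molecules at ωB97M-V/def2-TZVP//B3LYP-D3(BJ)/def2-SVP in the gas phase. A change of standard state brings a 35.7 kcal/mol barrier in free energy (harmonic, 1 M) above the separated molecules at ωB97M-V/def2-TZVP//B3LYP-D3(BJ)/def2-SVP in the gas phase in the harmonic treatment and a 36.2 kcal/mol barrier in free energy (low modes after Grimme, 1 M) above the separated molecules at ωB97M-V/def2-TZVP//B3LYP-D3(BJ)/def2-SVP in the gas phase with the Grimme low modes.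

Now for where the step leads. The step comes out at a reaction energy of -3.7 kcal/mol in electronic energy between the separate, relaxed molecules of the two sides at ωB97M-V/def2-TZVP//B3LYP-D3(BJ)/def2-SVP in the gas phase. The blind forecast of -3.0 kcal/mol for the reaction energy in electronic energy between the separate, relaxed molecules of the two sides at ωB97M-V/def2-TZVP//B3LYP-D3(BJ)/def2-SVP in the gas phase lies 0.7 kcal/mol over the calculated value and counts as a hit. The path ends at a reaction energy of 1.1 kcal/mol in electronic energy between the minima at the two ends of the path at ωB97M-V/def2-TZVP//B3LYP-D3(BJ)/def2-SVP in the gas phase. The same two minima carry a reaction energy of 7.1 kcal/mol in electronic energy between the minima at the two ends of the path at B3LYP-D3(BJ)/def2-SVP in the gas phase.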